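The bonds to be made and broken lie between the labelled atoms of `C[O:6][C@H:8](O)[C@H:3](C)[OH:4]>>C[O:6][C@H:3](C)[CH:8](O)[OH:4]`. Sorted by what happens to the bonds, this step stands with steps that start from one molecule, from two public data sets, recomputed alike, in which likewise two carbon-oxygen bonds form and two carbon-oxygen bonds break. The class takes in which changing bonds share an atom and leaves out all else in a structure; in size the members go up to 9 non-hydrogen atoms. C8-O4 and C3-O6 form; C8-O6 and C3-O4 break. The reactant is a hemiacetal on a three-carbon chain. C8, at the end of the chain, carries the methoxy oxygen O6, an unlabelled hydroxyl group and one hydrogen. C3, the middle carbon, carries the hydroxyl oxygen O4, a methyl group and one hydrogen. Both carbons are drawn as stereocentres. C8 and C3 are neighbours, so each of the two oxygens shifts to the adjacent carbon, O6 taking its methyl group along and O4 its hydrogen. At the saddle point the reacting atoms C3, O4, C8 and O6 form a ring of four atoms. The product is new at both carbons: C3 now bears the methoxy group beside its methyl group and hydrogen, and C8 now bears two hydroxyl groups and one hydrogen, with no stereo mark drawn. Neither structure carries a formal charge. The geometries come from B3LYP-D3(BJ)/def2-SVP; the barriers, electronic energies in the gas phase, count from the minimum at the reactant end of the path. 84.9 kcal/mol at B3LYP/def2-SVP, 84.8 kcal/mol at B3LYP-D3(BJ)/def2-SVP: this step's barrier moves by -0.1 kcal/mol between the two. Of its class 127 steps are computed alike: for them that move has a median of -0.3 kcal/mol, and eight of ten lie between -0.6 kcal/mol and 0.0 kcal/mol: this step lies inside that span. A small median move, -0.3 kcal/mol: the allowance is what to mind; the barrier at B3LYP-D3(BJ)/def2-SVP of a next step computed alike is estimated by its barrier at B3LYP/def2-SVP with the class's median added, give or take 0.3 kcal/mol: it held in eight of ten or more of these steps. Two distances for this step: 0.1 kcal/mol between its barriers at B3LYP/def2-SVP and at B3LYP-D3(BJ)/def2-SVP as they stand, 0.2 kcal/mol once the median is added (84.6 kcal/mol): the latter is within the allowance; for this one step adding the median widens the miss. This step is one of the 127 steps counted.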